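`C[Si-:4](C)[S@H+:2]CC1CCCC1`

A: Start at the reactant end of the path, with the structure as drawn. Si4 carries two methyl groups and a formal negative charge. S2 is bonded to Si4, carries a formal positive charge, and holds H2 and a methylene group. That methylene group is attached to a five-membered carbon ring. The molecule as a whole is neutral, with the two formal charges on neighbouring atoms.

B: What happens to it?

A: As drawn, the reaction is `C[Si-:4](C)[S@H+:2]CC1CCCC1>>C[SiH:4](C)[S:2]CC1CCCC1`.

B: As drawn, from left to right, this step is a shift of a hydrogen from sulfur to silicon in the Lewis adduct of a silylene with a single thiol molecule, the second half of the insertion into the S-H bond, computed in the gas phase.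

A: On the right, Si4 holds the former H2, both methyl groups and S2, and S2 holds the methylene group. Both formal charges are gone. So Si4-H2 forms and S2-H2 breaks. The methyl groups and the ring are drawn alike on both sides.

B: Si4 and S2 stay bonded to each other on both sides of the drawing, and H2 is the atom that moves.

A: Then H2 is the atom to follow, with its bond to Si4 and its bond to S2.

B: What conventions go with the numbers?

A: Here the level is B3LYP-D3(BJ)/def2-SVP in the gas phase, energies are told in electronic energy and a barrier is measured from the minimum at the reactant end of the path, save where something else is named. By bond order is meant the Wiberg bond order in the IAO basis, by charge the IAO charge.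

B: What do Si4-H2 and S2-H2 measure near the start of the stretch in which they change?

A: 5% into the stretch of the path in which the bonds change, the electronic energy at B3LYP-D3(BJ)/def2-SVP in the gas phase stands at 5.2 kcal/mol above the minimum at the reactant end of the path; Si4-H2 is 2.33 Å long (bond order 0.06), S2-H2 is 1.37 Å long (0.91).

B: Where does the transition state lie?

A: The transition state lies at 61% of the stretch of the path in which the bonds change.

B: What do Si4-H2 and S2-H2 measure at that point?

A: 61% into the stretch of the path in which the bonds change, the electronic energy at B3LYP-D3(BJ)/def2-SVP in the gas phase stands at 9.0 kcal/mol above the minimum at the reactant end of the path; Si4-H2 is 1.70 Å long (bond order 0.49), S2-H2 is 1.60 Å long (0.47).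

B: How far have the bond changes come there?

A: Judged by how far the bond changes have come at the transition state, 54% on average (under 40% early, over 60% late), the transition state is central; the per cent of the stretch says where it lies on the way, which is another measure.

B: And how high is the barrier?

A: The calculation gives the step a 9.0 kcal/mol barrier in electronic energy above the minimum at the reactant end of the path at B3LYP-D3(BJ)/def2-SVP in the gas phase. Beside it stands a 12.4 kcal/mol barrier in electronic energy above the minimum at the reactant end of the path at ωB97M-V/def2-TZVP//B3LYP-D3(BJ)/def2-SVP in the gas phase.

B: Further along the stretch, what do Si4-H2 and S2-H2 measure?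

A: 93% into the stretch of the path in which the bonds change, the electronic energy at B3LYP-D3(BJ)/def2-SVP in the gas phase stands at 2.9 kcal/mol above the minimum at the reactant end of the path; Si4-H2 is 1.52 Å long (bond order 0.82), S2-H2 is 1.99 Å long (0.13). At 93% of that stretch the path is not yet at its end: the energy there lies 56.1 kcal/mol above the minimum at the product end of the path. The step has a reaction energy of -53.2 kcal/mol in electronic energy between the minima at the two ends of the path at B3LYP-D3(BJ)/def2-SVP in the gas phase.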